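The forecaster was shown the drawn structures and the bonds that change, and it was shown no number from the calculation. The reaction as drawn is `c1(ccc(-c2ccc(cc2F)[C@H](C)c2no[c:9](n2)[O-:4])cc1)C(F)(F)F.[CH3:8][Br:1]>>FC(F)(c1ccc(-c2c(F)cc([C@H](C)c3no[c:9]([O:4][CH3:8])n3)cc2)cc1)F.[Br-:1]`. As drawn, the step is a substitution of halide by an aryloxide. The substrate holds a five-membered ring with two nitrogens and one oxygen. The ring carbon C9 bears O4, the atom with the formal negative charge. The other carbon of that ring carries a methine group bearing a methyl group and two linked benzene rings, one with a fluorine and one with a trifluoromethyl group. The bromomethane offers C8, which carries three hydrogens and Br1. The bond O4-C8 forms and the bond C8-Br1 breaks.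

The forecaster pictured a single backside displacement at the methyl carbon. It reasoned that the nucleophile was the main factor. It argued that the charge of O4 was spread over the oxygen and the ring nitrogens, and it concluded that this oxygen would be a much weaker base than an alkoxide. The forecaster expected only a small driving force for methylation at this oxygen. The barrier should then be higher than for strongly basic oxygen anions. The forecaster concluded that the transition state should be fairly central, with the C8-Br1 bond clearly stretched and the O4-C8 bond clearly unfinished.

Both energies and geometries are those of OrbMol v2, a neural network potential. Energies are gas-phase electronic energy, measured from the two partners' complex, unless noted. How high does the barrier lie, then? The computation yields a 17.6 kcal/mol barrier. The blind forecast of 17.0 kcal/mol for the barrier turned out 0.6 kcal/mol too low. One initial conformer lies behind the barrier.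

What does the saddle point look like? The reacting centre has O4-C8-Br1 at 177° at the saddle point. Turning to bonds and charges, bond orders (Wiberg) and charges are those of GFN2-xTB. The substrate has given up charge at the saddle point, and the bromomethane has taken up charge at the saddle point. Next come O4-C8 with a bond order of 0.32 in the transition structure, C8-Br1 with a bond order of 0.57 and C9-O4 with a bond order of 1.39.

The new bond shows O4-C8 measuring 1.46 Å at the product end of the path, against O4-C8 at 2.00 Å at the saddle. The guess of 1.97 Å for O4-C8 ended up 0.03 Å too short. The bond to bromine shows a C8-Br1 length of 1.96 Å in the path's first minimum, against C8-Br1 at 2.43 Å in the transition state. The forecast of 2.38 Å for C8-Br1 ended up 0.05 Å too short. The potential stands in for ωB97M-V in def2-TZVPD.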